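When I pick up a new reaction, I start with what sits on the atoms that have to bond, and here that means reading the groups off `Clc1cccc([N:6]=[N+:7]=[N-:4])c1.N#C[C:1](C#N)=[CH2:5]>>N#C[C:1]1(C#N)[N:4]=[N:7][N:6](c2cccc(Cl)c2)[CH2:5]1`. In the first molecule, N6 carries a benzene ring with a chlorine atom on it, and N7 and N4 continue the chain of three nitrogens, with N4 at the free end. In the second molecule, C1 carries two cyano groups, and its neighbour C5 is a plain methylene end with only hydrogens on it.

As drawn, from left to right, this step is a 1,3-dipolar cycloaddition of an azide to an alkene.

Two bonds form, N6-C5 and N4-C1, and C5-C1 and N6-N7 each drop to a single bond. That closes a five-membered ring made of C1, N4, N7, N6 and C5. The aryl group stays on N6, and both cyano groups stay on C1.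

How high is the barrier to this ring, and how far does that figure differ from one level to the next? For the energies, the level here is B3LYP-D3(BJ)/def2-SVP in the gas phase and the kind of energy electronic energy, save where another is named; a barrier is measured from the separated molecules. The saddle point and the minima on both sides were optimised at B3LYP-D3(BJ)/def2-SVP, and every other level is a single point on those geometries.

The starting figure is a barrier in electronic energy above the separated molecules at B3LYP-D3(BJ)/def2-SVP in the gas phase that comes to 11.2 kcal/mol. With the dispersion term gone, the calculation has a barrier in electronic energy above the separated molecules at B3LYP/def2-SVP//B3LYP-D3(BJ)/def2-SVP in the gas phase that comes to 17.7 kcal/mol. Another functional with another basis set brings a barrier in electronic energy above the separated molecules at M06-2X/6-311+G(d,p)//B3LYP-D3(BJ)/def2-SVP in the gas phase that comes to 15.1 kcal/mol. The last pairing of functional and basis set brings a barrier in electronic energy above the separated molecules at ωB97X-D/def2-TZVP//B3LYP-D3(BJ)/def2-SVP in the gas phase that comes to 17.9 kcal/mol.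

Now the product end of the step, in the same order. Here the starting figure is a -16.5 kcal/mol reaction energy in electronic energy between the separate, relaxed molecules of the two sides at B3LYP-D3(BJ)/def2-SVP in the gas phase. Next comes a -10.0 kcal/mol reaction energy in electronic energy between the separate, relaxed molecules of the two sides at B3LYP/def2-SVP//B3LYP-D3(BJ)/def2-SVP in the gas phase. The third entry is a -20.0 kcal/mol reaction energy in electronic energy between the separate, relaxed molecules of the two sides at M06-2X/6-311+G(d,p)//B3LYP-D3(BJ)/def2-SVP in the gas phase. The fourth is a -17.3 kcal/mol reaction energy in electronic energy between the separate, relaxed molecules of the two sides at ωB97X-D/def2-TZVP//B3LYP-D3(BJ)/def2-SVP in the gas phase.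

Back to the barrier, and to how far each figure stands from the one at the level of the optimised structures. As for the dispersion term, at B3LYP-D3(BJ)/def2-SVP, in electronic energy, the D3(BJ) dispersion term lowers the barrier, counted from the separated molecules, by 6.5 kcal/mol. Turning to the third pairing, with B3LYP-D3(BJ)/def2-SVP as the reference, M06-2X/6-311+G(d,p)//B3LYP-D3(BJ)/def2-SVP gives a barrier, counted from the separated molecules, that is 3.9 kcal/mol higher, in electronic energy in the gas phase. For the fourth and last, with B3LYP-D3(BJ)/def2-SVP as the reference, ωB97X-D/def2-TZVP//B3LYP-D3(BJ)/def2-SVP gives a barrier, counted from the separated molecules, that is 6.7 kcal/mol higher, in electronic energy in the gas phase.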